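Let us write the step on the board: `CCC[C:9]1([C:8](=[O:5])[N-:6][O:4][C:2](C)=O)CCC1>>CCC[C:9]1([N:6]=[C:8]=[O:5])CCC1.C[C:2](=O)[O-:4]`. On the left, C9 is a ring carbon, and it carries a propyl chain and the carbonyl carbon C8. C8 also holds O5 and the formally negative N6. N6 is bonded to O4, and O4 carries the acetyl group through C2. The ring as drawn has four carbon atoms.

Now we compare the two sides. On the right, N6 sits on C9 and C8 stands between N6 and O5, while O4 has left with the acetyl carbon as a carboxylate ion. One bond forms, C9-N6, and two break, C9-C8 and N6-O4. C8-N6 rises to a double bond. The step drawn here, read from left to right, is a Lossen rearrangement of an O-acyl hydroxamate anion to an isocyanate and a carboxylate ion.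

How high is the saddle point between these two ends? Does its height stay one number as we change the kind of energy? And from which point on the path do we start the count?

The level is ωB97M-V/def2-TZVP//B3LYP-D3(BJ)/ma-def2-SVP (with p functions on hydrogen) in a conductor-like polarizable continuum model of water, the energies are given in electronic energy and a barrier is counted from the reactant at its lowest located minimum, unless something else is named; the geometries were optimised in that medium too. Our first figure for the climb is a barrier of 28.7 kcal/mol at ωB97M-V/def2-TZVP//B3LYP-D3(BJ)/ma-def2-SVP (with p functions on hydrogen) in a conductor-like polarizable continuum model of water, in electronic energy, above the reactant at its lowest located minimum.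

Now we leave the bare electronic energy and take the terms one at a time. Zero-point energy is the first of them. Going from electronic energy to electronic energy with zero-point energy at B3LYP-D3(BJ)/ma-def2-SVP (with p functions on hydrogen) in a conductor-like polarizable continuum model of water lowers the barrier, counted from the reactant at its lowest located minimum, by 2.6 kcal/mol. With that term in place we write a barrier of 26.1 kcal/mol at ωB97M-V/def2-TZVP//B3LYP-D3(BJ)/ma-def2-SVP (with p functions on hydrogen) in a conductor-like polarizable continuum model of water, in electronic energy with zero-point energy, above the reactant at its lowest located minimum. The enthalpy of activation is the enthalpy of the transition state minus the enthalpy of the reactant. Here the board carries a barrier of 26.6 kcal/mol at ωB97M-V/def2-TZVP//B3LYP-D3(BJ)/ma-def2-SVP (with p functions on hydrogen) in a conductor-like polarizable continuum model of water, in enthalpy, above the reactant at its lowest located minimum. Free energy is next, and we start with a barrier of 25.6 kcal/mol at ωB97M-V/def2-TZVP//B3LYP-D3(BJ)/ma-def2-SVP (with p functions on hydrogen) in a conductor-like polarizable continuum model of water, in free energy (harmonic, 1 atm), above the reactant at its lowest located minimum. Then we turn to the low modes, and the figure is a barrier of 25.6 kcal/mol at ωB97M-V/def2-TZVP//B3LYP-D3(BJ)/ma-def2-SVP (with p functions on hydrogen) in a conductor-like polarizable continuum model of water, in free energy (low modes after Grimme, 1 atm), above the reactant at its lowest located minimum. The standard state is the last thing we change: the harmonic treatment stands at a barrier of 25.6 kcal/mol at ωB97M-V/def2-TZVP//B3LYP-D3(BJ)/ma-def2-SVP (with p functions on hydrogen) in a conductor-like polarizable continuum model of water, in free energy (harmonic, 1 M), above the reactant at its lowest located minimum. For the low-mode treatment we write a barrier of 25.6 kcal/mol at ωB97M-V/def2-TZVP//B3LYP-D3(BJ)/ma-def2-SVP (with p functions on hydrogen) in a conductor-like polarizable continuum model of water, in free energy (low modes after Grimme, 1 M), above the reactant at its lowest located minimum.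

Where does the count start? Every figure so far goes back to the zero that we named at the outset. The minimum at the reactant end of the path is a starting point of its own, and from it the climb comes out as a barrier of 28.7 kcal/mol at ωB97M-V/def2-TZVP//B3LYP-D3(BJ)/ma-def2-SVP (with p functions on hydrogen) in a conductor-like polarizable continuum model of water, in electronic energy, above the minimum at the reactant end of the path.

Where does the step lead? The path ends with a -37.8 kcal/mol reaction energy at B3LYP-D3(BJ)/ma-def2-SVP (with p functions on hydrogen) in a conductor-like polarizable continuum model of water, in electronic energy, between the minima at the two ends of the path. We close on a -32.3 kcal/mol reaction energy at ωB97M-V/def2-TZVP//B3LYP-D3(BJ)/ma-def2-SVP (with p functions on hydrogen) in a conductor-like polarizable continuum model of water, in electronic energy, between the minima at the two ends of the path.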